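Let us start with what the forecaster has in front of it: the structures, the bonds that change, the level, the medium and the question, and not one number from the calculation. On the board we write the step: `C[Si](C)(C)[C:4](=[CH2:8])[CH2:2][Se@@:7](C)=[O:6]>>C[Si](C)(C)[C:4]([CH2:8][O:6][Se:7]C)=[CH2:2]`. As drawn, from left to right, this step is a [2,3]-sigmatropic rearrangement of an allylic sulfoxide or selenoxide (the Mislow-Evans type).

Reading the drawing, we see C4 carrying the trimethylsilyl group and joined by a double bond to C8. C2 links C4 to Se7, and Se7 bears a methyl group and O6. On the right of the arrow, O6 sits on C8 and the methyl-bearing selenium hangs on O6. So C8-O6 forms, C2-Se7 breaks, C4-C2 rises to a double bond, and C8-C4 and Se7-O6 each drop to a single bond.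

The forecaster pictured one cyclic array of Se7, C2, C4, C8 and O6, with O6 swinging toward C8 as C2-Se7 lengthened. It reasoned that the trimethylsilyl group on C4 would push the barrier up somewhat, and it reasoned that weak electron donation from that group would offset part of the cost. It thought the methyl on selenium should matter little. The forecaster inferred a figure for the barrier from these points. For the geometry, the forecaster expected C2-Se7 to be stretched beyond its normal length and C8-O6 to be still long. The forecaster assumed that a downhill step with a well-organised ring should have a balanced transition state, and it concluded that these lengths would describe a central one.

Now the board fills up with what the calculation finds. We begin with the bond that breaks. On the left of the board goes C2-Se7 measuring 2.02 Å at the reactant end of the path, and on the right C2-Se7 measuring 2.48 Å at the transition state. The forecast of 2.35 Å for C2-Se7 was 0.13 Å too short, which counts as a hit.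

Over to the new bond on O6, where we write C8-O6 measuring 1.43 Å at the product end of the path and then C8-O6 measuring 2.12 Å at the transition state. The forecast of 2.05 Å for C8-O6 was 0.07 Å too short, which counts as a hit.

What does the step cost? Energies are given in electronic energy at ωB97M-V/def2-TZVP//B3LYP-D3(BJ)/def2-SVP in the gas phase, unless something else is named, and a barrier is counted from the reactant at its lowest located minimum. The step as a whole comes with a reaction energy of -12.8 kcal/mol in electronic energy between the separate, relaxed molecules of the two sides at ωB97M-V/def2-TZVP//B3LYP-D3(BJ)/def2-SVP in the gas phase. On the geometries optimised at B3LYP-D3(BJ)/def2-SVP, the saddle point's and those of the minima on both sides, the barrier in electronic energy above the reactant at its lowest located minimum in the gas phase comes to 13.0 kcal/mol at B3LYP-D3(BJ)/def2-SVP, 14.0 kcal/mol at B3LYP-D3(BJ)/def2-TZVP, 19.2 kcal/mol at M06-2X/def2-TZVP, 20.4 kcal/mol at ωB97X-D/def2-TZVP and 19.0 kcal/mol at ωB97M-V/def2-TZVP. The blind forecast of 14.0 kcal/mol for the barrier in electronic energy above the reactant at its lowest located minimum at ωB97M-V/def2-TZVP//B3LYP-D3(BJ)/def2-SVP in the gas phase was 5.0 kcal/mol too low.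

Next we look at the bonding around the ring. The bond orders are of Wiberg's kind, in the IAO basis and the charges are IAO charges, at B3LYP-D3(BJ)/def2-SVP. The two drawn changes carry a C8-O6 bond order of 0.33 at the transition state and a C2-Se7 bond order of 0.43. The remaining ring bonds carry a C4-C2 bond order of 1.39, a C8-C4 bond order of 1.51 and an Se7-O6 bond order of 1.16. For selenium we note 1.08 e on Se7 at the reactant end of the path and 0.76 e on Se7 at the transition state. For the oxygen we note -0.88 e on O6 at the reactant end of the path and -0.72 e on O6 at the transition state.

How does the path run, and how far has each bond come? The path has a single stage. C8-O6 has covered 33% of the way to its product bond order at the transition state. C2-Se7 has covered 47% of the way to its product bond order. On average the two forming and breaking bonds stand at 40% of their change in bond order. The calculation also assigns a synchronicity of 0.83 at the transition state. The blind forecast that the transition state would be central holds: the transition state is central.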